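Look at what hangs on the reacting atoms. `COC(=O)[C:1]#[N+:2][S-:7]` carries a methyl ester on C1, and C1 is triply bonded to N2, which holds S7 at the end of the chain. N2 bears the formal positive charge and S7 the formal negative one. S7 has a single neighbour, N2. The other partner, `O=C(c1ccco1)[CH:4]=[CH2:6]`, is a vinyl ketone: C4 stands directly on the ketone carbonyl, the furan ring stands on the other side of that carbonyl, and C6 is the methylene end of the alkene, with two hydrogens and C4 as its neighbours. So each partner has a carbonyl group directly on a reacting carbon: the ester on C1, the ketone on C4.

A chain of three atoms, C1, N2 and S7, meets a pair of carbons, C4 and C6. The product as drawn is `COC(=O)[C:1]1=[N:2][S:7][CH2:6][C@H:4]1C(=O)c1ccco1`. Reading the labels, C1 is now bonded to C4 and S7 to C6, so the five atoms close into a five-membered ring with sulfur and nitrogen as neighbours. Going round that ring, the order is C1, N2, S7, C6, C4. The ester and the ketone therefore stand on neighbouring ring carbons, and the methylene C6 lies between C4 and S7.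

Two bonds form in the same step, C1-C4 and S7-C6. C1-N2 drops to a double bond, and C4-C6 drops to a single bond. The formal charges on N2 and S7 are gone in the product, and no hydrogen moves from one atom to another. C4 becomes a stereocentre, with hydrogen, the ketone carbonyl, C1 and C6 around it. How high is the saddle point on the way to that ring?

Energies are electronic, at B3LYP-D3(BJ)/def2-SVP; the barrier is counted from the complex of the two partners; each number in a solvent rests on single points at the gas-phase geometries and is set against the gas phase; 0.5 kcal/mol or less counts as about the same. For this step the calculation gives a barrier of 8.2 kcal/mol in the gas phase. With the conductor-like model, acetonitrile leaves the barrier unchanged to the tenth of a kcal/mol; toluene leaves it unchanged to the tenth of a kcal/mol: both count as about the same as in the gas phase. The ester group stays on C1 and the ketone stays on C4 from start to finish. With SMD, acetonitrile raises the barrier by 0.3 kcal/mol; toluene raises it by 0.5 kcal/mol: both count as about the same as in the gas phase. Which of the two continuum models is used, the conductor-like one or SMD, moves the barrier by no more than 0.5 kcal/mol for either solvent. The charges are IAO charges. The labelled atoms are, as drawn, C1, N2 and S7 of the one molecule and C4 and C6 of the other: C1-C4 and S7-C6 form, C1-N2 drops to a double bond, and C4-C6 drops to a single bond. Signs aside, the labelled atoms bear 0.23 e more charge at the transition state than at the reactant end of the path. Take 100 steps computed alike whose labelled atoms bear over 0.10 e more charge, signs aside, at the transition state: acetonitrile in the conductor-like model lowers the barrier in 71 of them, leaves it about the same in 20 and raises it in 9; this step is among the 20 with about the same barrier; in SMD acetonitrile leaves this step's barrier about the same.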